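`C/[N+:3]([CH2-:2])=[CH:8]/c1ccc([N+](=O)[O-])cc1.C[C:6]#[CH:1]`

Every ylide in this series carries a methyl group on N3, two hydrogens on the carbanionic end C2, and one hydrogen on the iminium carbon C8. The alkyne partner is the same throughout: propyne, `[CH:1]#[C:6]C`, with a methyl group on the internal carbon C6 and a hydrogen on the terminal carbon C1. The 4-nitrophenyl member shows the reaction as drawn: `C/[N+:3]([CH2-:2])=[CH:8]/c1ccc([N+](=O)[O-])cc1.C[C:6]#[CH:1]>>C[N:3]1[CH2:2][C:6](C)=[CH:1][C@H:8]1c1ccc([N+](=O)[O-])cc1`. In all four members two bonds form, C8-C1 and C2-C6, and the product is a five-membered ring holding N3, C2, C6, C1 and C8. Only the group on C8 changes, and it stands directly on a reacting atom. The ylides are `[CH2-:2]/[N+:3](C)=[CH:8]\c1ccc([N+](=O)[O-])cc1`, `[CH2-:2]/[N+:3](C)=[CH:8]\c1ccccc1`, `[CH2-:2]/[N+:3](C)=[CH:8]\C(C)C` and `[CH2-:2]/[N+:3](C)=[CH:8]\c1ccc(F)cc1`, named in turn 4-nitrophenyl, phenyl, isopropyl and 4-fluorophenyl. Three of them form one group, with a benzene ring bound to C8. In the phenyl member that ring bears no other substituent, while the 4-fluorophenyl and 4-nitrophenyl members carry fluorine or a nitro group on the ring carbon opposite the bond to C8. In the isopropyl member, C8 is bound to a saturated carbon bearing two methyl groups and a hydrogen.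

The forecaster reasoned that propyne would be a rather unpolarized partner and that the ylide's high-lying filled orbital would drive the reaction. The forecaster expected that an isopropyl group would leave the ylide unconjugated, and that nothing would be lost when C8 bent out of plane. That ylide should then have the lowest barrier. A phenyl group should delocalize the ylide's charge into the ring, and the transition state should cost that conjugation, which would place phenyl above isopropyl. The forecaster thought that para fluorine would stabilize the charged system a little beyond bare phenyl and would nudge the barrier slightly upward. The nitro group should pull charge strongly into the ring and its oxygens, and the forecaster judged that this least nucleophilic ylide would have the highest barrier.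

The setting, unless another is named: electronic energy, ωB97M-V/def2-TZVP//B3LYP-D3(BJ)/def2-SVP, the gas phase, with a barrier measured from the separated molecules. The blind forecast that the barriers would rise in the order the isopropyl member, the phenyl member, the 4-fluorophenyl member and the 4-nitrophenyl member holds as far as the calculation tells them apart: in rising order of the barrier in electronic energy above the separated molecules at ωB97M-V/def2-TZVP//B3LYP-D3(BJ)/def2-SVP in the gas phase: the isopropyl member, 2.3 kcal/mol; the phenyl member, 3.8 kcal/mol, and the 4-fluorophenyl member, 3.9 kcal/mol, and the 4-nitrophenyl member, 4.4 kcal/mol, about the same. Over the whole series the calculation finds a range of 2.1 kcal/mol between the lowest and the highest value of the barrier in electronic energy above the separated molecules at ωB97M-V/def2-TZVP//B3LYP-D3(BJ)/def2-SVP in the gas phase in the series.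

Which other quantity changes from member to member? The reaction energy comes first. In rising order of the reaction energy in electronic energy between the separate, relaxed molecules of the two sides at ωB97M-V/def2-TZVP//B3LYP-D3(BJ)/def2-SVP in the gas phase: the isopropyl member, -86.2 kcal/mol; the 4-fluorophenyl member, -85.0 kcal/mol, and the phenyl member, -84.4 kcal/mol, about the same; the 4-nitrophenyl member, -82.5 kcal/mol.

How far have the bonds come at the saddle point? Bond orders are Wiberg bond orders in the IAO basis, at B3LYP-D3(BJ)/def2-SVP. The transition state is early in all four members. In bond order, the two forming bonds have made 23% of their change in bond order on average at the transition state of the 4-nitrophenyl member, and the two forming bonds have made 20% of their change in bond order on average at the transition state of the isopropyl member. Two members remain: the two forming bonds have made 22% of their change in bond order on average at the transition state of the phenyl member, and the two forming bonds have made 22% of their change in bond order on average at the transition state of the 4-fluorophenyl member.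

The distances give a second view of the same saddle points. In rising order of the length of C2-C6 at the transition state: the 4-nitrophenyl member, 2.35 Å; the 4-fluorophenyl member, 2.40 Å, and the phenyl member, 2.40 Å, about the same; the isopropyl member, 2.50 Å. Comparing the two new bonds inside one structure, C8-C1 at the transition state of the 4-nitrophenyl member, 2.46 Å, is longer than C2-C6, 2.35 Å. By bond order, C2-C6 and C8-C1 are about equally far along at the transition state of the 4-nitrophenyl member. Repeating the comparison elsewhere, C8-C1 at the transition state of the isopropyl member, 2.49 Å, and C2-C6, 2.50 Å, are about the same, and C8-C1 and C2-C6 are about equally far along at the transition state of the isopropyl member.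

One measure of evenness remains: the calculation assigns a synchronicity of 0.91 at the transition state of the 4-nitrophenyl member and a synchronicity of 0.94 at the transition state of the phenyl member. The other two saddle points have a synchronicity of 1.00 at the transition state of the isopropyl member and a synchronicity of 0.95 at the transition state of the 4-fluorophenyl member.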